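`CS[C:4](=[S:1])[O:2][c:5]1ccccc1>>CS[C:4]([S:1][c:5]1ccccc1)=[O:2]`

`CS[C:4](=[S:1])[O:2][c:5]1ccc(C#N)cc1>>CS[C:4]([S:1][c:5]1ccc(C#N)cc1)=[O:2]`

Each of the two reactions drawn here, read from left to right, is a 1,3 shift of an aryl group from oxygen to sulfur in O-aryl thiono compounds.

The single change between the two structures lies on the ring carbon opposite C5, which bears a hydrogen atom in the hydrogen member and a cyano group in the cyano member. This position is further off from the reacting atoms: the ring carbon that carries the group gains or loses no bond, and it stands next to no atom that does. The rest of the drawing is common to both members. Each reactant is built on a central carbon, C4, which carries a methylsulfanyl group, a double bond to S1 and a single bond to O2. O2 is joined in turn to C5, a carbon of a six-membered ring. In both reactions C5-S1 forms and C5-O2 breaks, so the ring passes from oxygen to sulfur, and C4 stays bonded to both of these atoms. C4-S1 drops to a single bond, and O2-C4 rises to a double bond. Each product therefore has a carbonyl group at C4, flanked by the intact methylsulfanyl group and by S1, and S1 now carries the ring with its hydrogen atom or cyano group opposite C5.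

Which barrier is the lower is said only for gaps over 1.0 kcal/mol; for either member a barrier is the height above the reactant at its lowest located minimum; both kinds of energy are computed on one set of geometries, optimised at B3LYP-D3(BJ)/def2-SVP, with the harmonic frequencies from there; the level B3LYP-D3(BJ)/def2-SVP and the gas phase apply to every barrier here; for the free energies every molecule counts as an ideal gas at 1 atm and 298.15 K. The barriers in electronic energy are 40.4 kcal/mol for the hydrogen member and 38.1 kcal/mol for the cyano member; the gap is 2.3 kcal/mol, and the lower barrier is the cyano member's. In free energy the barrier is 39.5 kcal/mol for the hydrogen member and 37.8 kcal/mol for the cyano member; the cyano member's is the lower by 1.7 kcal/mol. With the change of the kind of energy the hydrogen member's barrier moves by -0.9 kcal/mol and the cyano member's by -0.3 kcal/mol; with its sign, as the cyano member's barrier less the hydrogen member's, the gap reads -2.3 kcal/mol and then -1.7 kcal/mol: a move of 0.6 kcal/mol. Across 43 counted pairs of 48 reactions in this class, a single barrier moves by a median of 1.2 kcal/mol, the gap of a pair by a median of 0.3 kcal/mol, signs left aside; eight of ten gaps stay within 0.5 kcal/mol; the order that is called in electronic energy, in 13 pairs, stands in free energy in 12, is turned round in none and is too close to call in 1; this pair is one of those counted. For a further pair of this class, what the gap is in electronic energy serves as the estimate in free energy, and eight of ten stay within 0.5 kcal/mol of that; against a gap's 0.3 kcal/mol, a barrier's own median move is 1.2 kcal/mol: twice as much or more; these numbers leave aside how near the harmonic treatment comes to the truth. This pair's own move of the gap, 0.6 kcal/mol, lies beyond the 0.5 kcal/mol that covers eight cases of ten; the cyano member has the lower barrier in electronic energy and in free energy alike: the order holds.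

How often such an estimate holds was counted on some computed cases of the class; for further cases it may hold less often.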